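I begin with the forecaster's first thought, and that thought starts from these structures: `Br/[CH:1]=[CH:2]/[CH:9]=[CH2:3].Clc1ccccc1[CH:5]=[O:6]>>Clc1ccccc1[C@H:5]1[C@H:1](Br)[CH:2]=[CH:9][CH2:3][O:6]1`.

The step drawn here, read from left to right, is a hetero-Diels-Alder reaction of a diene with a heterodienophile.

Partner A is `[CH2:3]=[CH:9]/[CH:2]=[CH:1]/Br`, which bears C1, C2, C3 and C9, and partner B is `[O:6]=[CH:5]c1ccccc1Cl`, which bears C5 and O6.

I read the drawing before anything else. C1-C5 forms. C3-O6 forms. C2-C9 rises to a double bond. C1-C2 drops to a single bond. C9-C3 drops to a single bond. C5-O6 drops to a single bond. The product holds a six-membered ring with one oxygen in it. The bromine stays on C1, and the chlorine stays on the aryl ring.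

Now the forecaster's reasoning, as I retell it. The forecaster thought that nothing in this pair would be strongly activating. It reasoned that partner B had no Lewis acid on its carbonyl. It reasoned that the aryl ring with its ortho chlorine would be only a mild electron sink. It concluded that the carbonyl would be a weak partner. The bromine on C1 was thought to donate a little and to withdraw inductively. It concluded that partner A would not be rich either. It judged that neither partner would ease the climb.

The forecaster then turned to the forming bonds. It reasoned that C5 would be the electrophilic center. It argued that oxygen would be a poor partner for C3. It expected C1-C5 to be the shorter forming bond at the transition state. It expected C3-O6 to trail as the longer and weaker one. The forecaster reasoned from the barrier and the energy released that the transition state would sit midway between reactants and product.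

I turn to the calculation now, one question at a time. How high is the climb? Unless the sentence names something else, read every energy as electronic energy at ωB97M-V/def2-TZVP on geometries from B3LYP-D3(BJ)/def2-SVP in the gas phase and every barrier as measured from the separated molecules. Keeping the structures of the saddle point and of the minima on both sides as B3LYP-D3(BJ)/def2-SVP gave them, the barrier in electronic energy above the separated molecules in the gas phase is 21.5 kcal/mol at B3LYP-D3(BJ)/def2-SVP, 33.1 kcal/mol at B3LYP/6-31G(d), 24.3 kcal/mol at M06-2X/6-31G(d), 30.1 kcal/mol at ωB97X-D/def2-TZVP and 27.4 kcal/mol at ωB97M-V/def2-TZVP. The blind forecast of 28.0 kcal/mol for the barrier in electronic energy above the separated molecules at ωB97M-V/def2-TZVP//B3LYP-D3(BJ)/def2-SVP in the gas phase turned out 0.6 kcal/mol too high, which counts as a hit.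

Next I ask about the medium. The barrier, counted from the separated molecules, moves by 1.0 kcal/mol on the way from the gas phase into the SMD (solvation model based on density) continuum model of acetonitrile, at B3LYP-D3(BJ)/def2-SVP, in electronic energy: the two values count as about the same. The barrier, counted from the separated molecules, moves by 0.6 kcal/mol on the way from the gas phase into a conductor-like polarizable continuum model of toluene, at B3LYP-D3(BJ)/def2-SVP, in electronic energy: the two values count as about the same.

Where does the climb go? I split the saddle point into its two partners. The electronic distortion energy of partner B at B3LYP-D3(BJ)/def2-SVP in the gas phase, 15.1 kcal/mol, is smaller than that of partner A, 27.5 kcal/mol. Against those costs stands an electronic interaction energy of -21.0 kcal/mol between the two distorted partners at the transition state at B3LYP-D3(BJ)/def2-SVP in the gas phase.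

I commit to the far side of the step as well. The calculation has a reaction energy of -26.4 kcal/mol between the separate, relaxed molecules of the two sides, in electronic energy at ωB97M-V/def2-TZVP//B3LYP-D3(BJ)/def2-SVP in the gas phase.

Now the geometry. The two new bonds end up in the product with C1-C5 at 1.54 Å at the product end of the path and C3-O6 at 1.41 Å.

Back at the saddle point, I take the carbon-carbon contact. The optimised structure has C1-C5 at 2.15 Å at the transition state. The forecast of 2.08 Å for C1-C5 turned out 0.07 Å too short, which counts as a hit.

The carbon-oxygen contact comes next, with C3-O6 at 1.91 Å. The forecast of 2.40 Å for C3-O6 turned out 0.49 Å too long.

I need a yardstick for the next questions. By bond order is meant the Wiberg bond order in the IAO basis, by charge the IAO charge, at B3LYP-D3(BJ)/def2-SVP. Charge comes up at once: partner A has given up 0.17 e of charge at the transition state, and partner B has taken up 0.17 e of charge at the transition state.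

On to the forming bonds. The bond order of C1-C5 at the transition state, 0.40, and that of C3-O6, 0.43, are about the same. The backbone of partner A shows a bond order of 1.45 for C2-C9 at the transition state, a bond order of 1.40 for C1-C2 and a bond order of 1.40 for C9-C3. The carbonyl of partner B shows a bond order of 1.41 for C5-O6.

How far along is each forming bond? C1-C5 has covered 41% of the way to its product bond order. C3-O6 has covered 44% of the way to its product bond order. The two forming bonds have made 43% of their change in bond order on average.

One question remains: where on the path does the saddle point sit? The blind forecast that the transition state would be central holds: the saddle point is central.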